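The groups at the reacting atoms stand in the drawing `CC(C)Cc1ccc[n:1]c1.[CH2:9]1[O:3][O:8]1>>CC(C)Cc1ccc[n+:1]([O-:3])c1.[CH2:9]=[O:8]`. The step drawn here, read from left to right, is an oxidation of a pyridine at nitrogen to its N-oxide by a dioxirane. In the pyridine `CC(C)Cc1ccc[n:1]c1`, N1 is the one nitrogen of a six-membered ring; its two neighbours are ring carbons, each bearing a hydrogen, and it carries no substituent. An isobutyl group stands on the ring carbon next but one to N1. The dioxirane `[CH2:9]1[O:3][O:8]1` is a three-membered ring of C9, O3 and O8: C9 is a methylene carbon with two hydrogens, and the two oxygens are bonded to each other as well as to C9. Every atom of both reactants is drawn without a formal charge. The step takes O3 out of the three-membered ring and places it on the nitrogen: N1-O3 forms, and O3-O8 and O3-C9 break. O8-C9 rises to a double bond. In `CC(C)Cc1ccc[n+:1]([O-:3])c1`, N1 bears a formal positive charge and O3, bonded to N1 alone, a formal negative charge; C9 and O8 make up the second product, formaldehyde, `C=O`. Measured from the separated molecules, the two barriers share one level, B3LYP-D3(BJ)/def2-SVP, which also gave geometries and harmonic frequencies; each gas counts as ideal, 1 atm, 298.15 K; in this class two molecules meet at the saddle point. To reach a free energy of activation the electronic barrier is corrected for zero-point energy, for thermal enthalpy and, through minus the temperature times its change, for entropy. This step shows 9.1 kcal/mol as electronic barrier and 19.4 kcal/mol in free energy, hence a correction of +10.3 kcal/mol. The entropy term alone comes to +10.3 kcal/mol: at the saddle point two molecules move as one unit, and free motion has turned into vibration. The class is counted over 33 steps: their median correction is +11.9 kcal/mol, and four in five of them fall between +9.9 kcal/mol and +12.5 kcal/mol; the step told here lies inside that range. On a further step of the class add 11.9 kcal/mol to the electronic barrier and keep a margin of 2.0 kcal/mol: that held in at least four of five counted steps. Here: 9.1 kcal/mol plus 11.9 kcal/mol makes 21.0 kcal/mol, against 19.4 kcal/mol computed: 1.6 kcal/mol apart, inside the margin.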